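The question is what barrier and what reaction energy the step `O=[C:9]=[C:1](Cl)Cl.CC[C:5]#[C:8]C(C)=O>>CC[C:5]1=[C:8](C(C)=O)[C:9](=O)[C:1]1(Cl)Cl` has at each level of theory applied to it. In `O=[C:9]=[C:1](Cl)Cl`, C1 carries two chlorine atoms and is double-bonded to C9, the carbon that bears the oxygen. In `CC[C:5]#[C:8]C(C)=O`, a triple bond joins C5, which carries an ethyl group, to C8, which carries an acetyl group. The step drawn here, read from left to right, is a [2+2] cycloaddition of a ketene with an alkyne to a cyclobutenone. Two bonds form, C1-C5 and C9-C8, and a four-membered ring of C1, C5, C8 and C9 closes. C1-C9 drops to a single bond, and C8-C5, triple in the alkyne, is a double bond in the product. The acetyl group thus stands on the ring carbon next to the carbonyl carbon C9, and the ethyl group on the ring carbon next to the dichlorinated C1.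

The saddle point and the minima on both sides were optimised at B3LYP-D3(BJ)/def2-SVP, and every other level is a single point on those structures. How high is the barrier at the level of the optimisation? How high is it at each of the others, and what reaction energy goes with it?

Unless something else is named, barriers are counted from the separated molecules and given in electronic energy, in the gas phase, at B3LYP-D3(BJ)/def2-SVP. The calculation finds a 6.9 kcal/mol barrier at B3LYP-D3(BJ)/def2-SVP in the gas phase, in electronic energy, above the separated molecules. For the whole step, the same level yields a reaction energy of -62.2 kcal/mol at B3LYP-D3(BJ)/def2-SVP in the gas phase, in electronic energy, between the separate, relaxed molecules of the two sides.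

The first single point takes the dispersion term away from the level of the optimisation. The step then has a 15.9 kcal/mol barrier at B3LYP/def2-SVP//B3LYP-D3(BJ)/def2-SVP in the gas phase, in electronic energy, above the separated molecules. Its overall energy change comes to a reaction energy of -53.5 kcal/mol at B3LYP/def2-SVP//B3LYP-D3(BJ)/def2-SVP in the gas phase, in electronic energy, between the separate, relaxed molecules of the two sides. At B3LYP-D3(BJ)/def2-SVP, in electronic energy, the D3(BJ) dispersion term lowers the barrier, counted from the separated molecules, by 9.0 kcal/mol.

The next single point changes functional and basis set at once. Here the saddle point stands at a 6.9 kcal/mol barrier at PBE0-D3(BJ)/def2-TZVP//B3LYP-D3(BJ)/def2-SVP in the gas phase, in electronic energy, above the separated molecules. The step as a whole comes to a reaction energy of -63.0 kcal/mol at PBE0-D3(BJ)/def2-TZVP//B3LYP-D3(BJ)/def2-SVP in the gas phase, in electronic energy, between the separate, relaxed molecules of the two sides. From B3LYP-D3(BJ)/def2-SVP to PBE0-D3(BJ)/def2-TZVP//B3LYP-D3(BJ)/def2-SVP the barrier, counted from the separated molecules, moves by 0.0 kcal/mol: the two values count as about the same; both barriers are in electronic energy in the gas phase.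

The two remaining levels share that basis set and bring two further functionals. The first of them returns a 13.9 kcal/mol barrier at ωB97X-D/def2-TZVP//B3LYP-D3(BJ)/def2-SVP in the gas phase, in electronic energy, above the separated molecules. Beside it stands a reaction energy of -58.5 kcal/mol at ωB97X-D/def2-TZVP//B3LYP-D3(BJ)/def2-SVP in the gas phase, in electronic energy, between the separate, relaxed molecules of the two sides. From B3LYP-D3(BJ)/def2-SVP to ωB97X-D/def2-TZVP//B3LYP-D3(BJ)/def2-SVP the barrier, counted from the separated molecules, rises by 7.0 kcal/mol; both barriers are in electronic energy in the gas phase. The final level returns a 12.6 kcal/mol barrier at ωB97M-V/def2-TZVP//B3LYP-D3(BJ)/def2-SVP in the gas phase, in electronic energy, above the separated molecules. Its figure for the whole step is a reaction energy of -59.0 kcal/mol at ωB97M-V/def2-TZVP//B3LYP-D3(BJ)/def2-SVP in the gas phase, in electronic energy, between the separate, relaxed molecules of the two sides. From B3LYP-D3(BJ)/def2-SVP to ωB97M-V/def2-TZVP//B3LYP-D3(BJ)/def2-SVP the barrier, counted from the separated molecules, rises by 5.7 kcal/mol; both barriers are in electronic energy in the gas phase.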